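The first thing a forecaster would look for in this drawing is a run of four atoms able to close on a carbonyl.

The reaction as drawn is `CCC[C:5](=[C:10]=[O:9])[C:1](C)=[O:6].C[C:3](C(F)(F)F)=[O:4]>>CCC[C:5]1=[C:1](C)[O:6][C@:3](C)(C(F)(F)F)[O:4][C:10]1=[O:9]`. As drawn, from left to right, this step is a [4+2] cycloaddition of an alpha-oxoketene with a carbonyl compound to a 1,3-dioxin-4-one. Partner A is `CCC[C:5](=[C:10]=[O:9])[C:1](C)=[O:6]`, which bears C1, C5, O6, O9 and C10, and partner B is `C[C:3](=[O:4])C(F)(F)F`, which bears C3 and O4.

What do the structures show? C5 bears the propyl group and is joined to C1, which carries a methyl group and O6. C10 stands between C5 and O9. C3 carries a methyl group, the trifluoromethyl group and O4. Two bonds form as drawn, O6-C3 and C10-O4. In the same drawing C1-C5 rises to a double bond, while O6-C1, C5-C10 and C3-O4 each drop to a single bond. The product holds a six-membered ring.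

How should the two new bonds compare at the saddle point? The forecaster pictured partner A as a four-atom unit running from O6 through C1 and C5 to C10. It reasoned that the central ketene carbon C10 was the most electrophilic site present. It thought that O4 would engage C10 first and that O6 would close onto C3 behind it. The forecaster expected the trifluoromethyl group to help that second bond by making C3 strongly electrophilic. It pictured a fairly advanced C10-O4 bond at the transition state and a lagging O6-C3 bond. The forecaster judged that the two bonds averaged out to a central transition state.

How high should the barrier be? The forecaster reasoned that an ordinary ketone would be a weak partner. It judged that the trifluoromethyl activation and the reactivity of partner A would compensate for that weakness.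

Now the lengths. The optimised saddle point has O6-C3 measuring 2.07 Å at the transition state. The forecast of 2.10 Å for O6-C3 came out 0.03 Å too long, which counts as a hit. The other new bond comes out with C10-O4 measuring 2.11 Å. The forecast of 1.85 Å for C10-O4 came out 0.26 Å too short. For comparison, the calculation has O6-C3 measuring 1.41 Å at the product end of the path and C10-O4 measuring 1.39 Å.

How high is the climb to that structure? Unless something else is named, an energy here is an electronic energy at ωB97M-V/def2-TZVP on geometries from B3LYP-D3(BJ)/def2-SVP in the gas phase, and a barrier is counted from the separated molecules. The computed value is a 5.1 kcal/mol barrier in electronic energy above the separated molecules at ωB97M-V/def2-TZVP//B3LYP-D3(BJ)/def2-SVP in the gas phase. The blind forecast of 18.0 kcal/mol for the barrier in electronic energy above the separated molecules at ωB97M-V/def2-TZVP//B3LYP-D3(BJ)/def2-SVP in the gas phase came out 12.9 kcal/mol too high. Across the whole step stands a -32.1 kcal/mol reaction energy in electronic energy between the separate, relaxed molecules of the two sides at ωB97M-V/def2-TZVP//B3LYP-D3(BJ)/def2-SVP in the gas phase.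

What does reaching the saddle point cost each partner? The electronic distortion energy of partner A at B3LYP-D3(BJ)/def2-SVP in the gas phase, 15.2 kcal/mol, is larger than that of partner B, 4.9 kcal/mol. Beside that stands an electronic interaction energy of -20.7 kcal/mol between the two distorted partners at the transition state at B3LYP-D3(BJ)/def2-SVP in the gas phase.

Which pairing of frontier orbitals lies closer in energy? Partner A has the HOMO of partner A at -6.7 eV at B3LYP-D3(BJ)/def2-SVP and the LUMO of partner A at -1.4 eV at B3LYP-D3(BJ)/def2-SVP. Partner B has the HOMO of partner B at -7.9 eV at B3LYP-D3(BJ)/def2-SVP and the LUMO of partner B at -1.7 eV at B3LYP-D3(BJ)/def2-SVP. The gap from the HOMO of partner B to the LUMO of partner A at B3LYP-D3(BJ)/def2-SVP, 6.5 eV, is larger than the gap from the HOMO of partner A to the LUMO of partner B at B3LYP-D3(BJ)/def2-SVP, 5.1 eV.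

How much charge has crossed between the partners? By bond order is meant the Wiberg bond order in the IAO basis, by charge the IAO charge, at B3LYP-D3(BJ)/def2-SVP. Partner A has given up 0.04 e of charge at the transition state, and partner B has taken up 0.04 e of charge at the transition state. On the oxygen of the ketone the calculation sets O4 with a charge of -0.36 e at the reactant end of the path beside O4 with a charge of -0.43 e at the transition state. On the acyl oxygen the pair is O6 with a charge of -0.48 e at the reactant end of the path and O6 with a charge of -0.44 e at the transition state.

In what manner does the path run? The path runs in one stage, and along the path O6-C3 and C10-O4 change together. The saddle point has a synchronicity of 0.93 at the transition state.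

How far has the structure come on its way to the product? The two new bonds appear as O6-C3 with a bond order of 0.22 at the transition state and C10-O4 with a bond order of 0.19. Within partner A the computed structure has C1-C5 with a bond order of 1.21, O6-C1 with a bond order of 1.58 and C5-C10 with a bond order of 1.42. Within partner B there is C3-O4 with a bond order of 1.65. O6-C3 stands at 23% of its change in bond order, and C10-O4 stands at 20% of its change in bond order. At the transition state, O6-C3 and C10-O4 are about equally far along. On average the two forming bonds stand at 21% of their change in bond order at the transition state. The blind forecast that the transition state would be central does not hold: the saddle point is early.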